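`Cl[C:7]1=[CH:8]C[CH:3]=[CH:4]1.C[CH:1]=[O:9]>>C[C@@H:1]1[C@@H:3]2C[C@@H:8]([C:7](Cl)=[CH:4]2)[O:9]1`

`C[C:7]1=[CH:8]C[CH:3]=[CH:4]1.C[CH:1]=[O:9]>>C[C:7]1=[CH:4][C@H:3]2C[C@@H:8]1[O:9][C@@H:1]2C`

As drawn, from left to right, either reaction is a hetero-Diels-Alder reaction of a diene with a heterodienophile.

The chloro member and the methyl member differ in a single group on C7: a chlorine atom in the one, a methyl group in the other. In each, the diene is a cyclopentadiene ring carrying that group, with C7-C8 and C3-C4 as its double bonds, joined through C4-C7 and closed by a methylene carbon between C3 and C8. The partner in both is acetaldehyde, whose carbonyl is C1-O9. Two bonds form, C3-C1 and C8-O9, and no atom leaves either molecule. C3-C4, C7-C8 and C1-O9 each drop to a single bond, and C4-C7 rises to a double bond. C7 itself takes no new partner; it is bonded directly to C8, the diene end that receives O9. The products are bridged bicyclic ethers: C3 and C8 are the bridgeheads, linked by the methylene carbon, by C1 and O9, and by C4 and C7, with the changed group still on C7.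

Every barrier below is computed at B3LYP-D3(BJ)/def2-SVP in the gas phase; the geometries come from B3LYP-D3(BJ)/def2-SVP for both kinds of energy, the harmonic frequencies from the same level; a gap is called only where it is larger than 1.0 kcal/mol; either member's barrier starts from the separated molecules; for the free energies every molecule counts as an ideal gas at 1 atm and 298.15 K; the free energy, unlike the electronic energy, counts that two separate molecules give up free motion to reach one saddle point. Each member's transition state is the exo one; the endo paths are not compared here.

The chloro member comes to a barrier of 20.5 kcal/mol in electronic energy, the methyl member to one of 19.3 kcal/mol; between the two lies a gap of 1.2 kcal/mol, the methyl member being the lower.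

In free energy the barrier is 36.0 kcal/mol for the chloro member and 34.6 kcal/mol for the methyl member, a gap of 1.4 kcal/mol with the methyl member as the lower.

From electronic energy to free energy the chloro member's barrier moves by +15.5 kcal/mol and the methyl member's by +15.3 kcal/mol; the gap between the two, counted as the methyl member's barrier less the chloro member's, changes from -1.2 kcal/mol to -1.4 kcal/mol, by 0.2 kcal/mol.

Taking the counted pairs of the class together, 509 pairs of 516 reactions, by size, the median move is 15.2 kcal/mol for a barrier and 0.4 kcal/mol for a gap, and eight gaps of ten move by 0.7 kcal/mol or less; among the 357 pairs with a called gap in electronic energy the order is the same in free energy for 325, the other way round for none and too close to call for 32; the count takes in this pair too.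

Should a further pair of this class come up, the estimate of the gap in free energy is the gap in electronic energy, to within 0.7 kcal/mol in eight cases of ten; the barriers themselves move at least twice as far: 15.2 kcal/mol in the median against 0.4 kcal/mol; the 0.7 kcal/mol comes from the spread of the gaps' moves and says nothing of the error of the harmonic treatment.

This pair's gap moves by 0.2 kcal/mol, within the allowance of 0.7 kcal/mol; the methyl member has the lower barrier in electronic energy and in free energy alike: the order holds.

How often such an estimate holds was counted on some computed cases of the class; for further cases it may hold less often.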